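Look with me at the groups on and next to the reacting atoms in `Cc1ccccc1[C:2]1=[CH:5][C:3](=[O:4])[C:7](=[O:9])[O:1]1>>Cc1ccccc1[C:2]([CH:5]=[C:3]=[O:4])=[O:1].[C-:7]#[O+:9]`. The step drawn here, read from left to right, is a loss of carbon monoxide from a furan-2,3-dione to an alpha-oxoketene. What sits on C7? You find a carbonyl oxygen, O9, and the ring neighbours O1 and C3. The reactant has a five-membered ring of O1, C2, C5, C3 and C7. Beside C7, C3 carries a second carbonyl oxygen, O4. On the far side of O1, C2 carries a phenyl ring with a methyl group beside its point of attachment. C5 carries one hydrogen and is drawn double-bonded to C2. Which bonds change? O1-C7 breaks and C7-C3 breaks, and C7 leaves with O9 as carbon monoxide, drawn with a triple bond and formal charges. In the open-chain product, O1-C2 rises to a double bond, C5-C2 drops to a single bond, and C3-C5 rises to a double bond. What links the two carbonyl carbons now? C5 stands between the ketone carbon C2 and the ketene carbon C3. The level is B3LYP-D3(BJ)/def2-SVP throughout, and the kind of energy is electronic; as its zero a barrier has the reactant at its lowest located minimum; no structure was relaxed in a solvent model: each such model acts on the gas-phase geometries as they are. For this step the calculation gives a barrier of 28.7 kcal/mol in the gas phase and of 30.7 kcal/mol in a conductor-like polarizable continuum model of toluene; the shift with the change of medium is +2.0 kcal/mol. Looking at all 368 counted steps of this class, the same change of medium shifts the barrier by +1.7 kcal/mol in the median, and by +0.9 kcal/mol to +2.0 kcal/mol in eight of ten; this step is one of the counted; it lies at the upper edge of that span. Turning to a further step of this class, the class's rule gives that step's barrier in the conductor-like model of toluene as the one in the gas phase plus 1.7 kcal/mol; the margin on that is 0.8 kcal/mol (so far does the span reach from its median); the margin is as wide as the shift scatters in the class and says nothing of a model's accuracy. Worked through for this step, 28.7 kcal/mol plus 1.7 kcal/mol equals 30.4 kcal/mol, and the calculation in the conductor-like model of toluene has 30.7 kcal/mol, a distance of 0.3 kcal/mol, inside the margin; had nothing been added, 2.0 kcal/mol would lie between the two.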